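We begin where the forecaster began, with the structures on the board: `O[C@@H]([C@@H]1O[C:5]([CH:4]=[CH:6][C@H]1NC(C)=O)OC(C)C)[C@H](O)CO.C([CH:3]=[CH2:2])#N>>O=C(C)N[C@H]1[C@@H](O[C@:5]([CH:4]=[CH:6]1)([CH2:2][CH:3]C#N)OC(C)C)[C@H](O)[C@@H](CO)O`. The forecaster pictured a ring radical centred on C5 and shared through the C4-C6 double bond. It reasoned that this radical would attack the acrylonitrile at its unsubstituted end, C2, and would leave a radical on C3 stabilized by the cyano group. The step is an addition of a carbon radical to an alkene that carries an acceptor group. We read off the drawing that C5-C2 forms and C2-C3 drops to a single bond.

How hard should that be? The forecaster argued that the two oxygens on C5 would make the radical strongly nucleophilic and well matched to the electron-poor alkene. It expected polar charge transfer toward the cyano-bearing fragment to lower the barrier. The forecaster judged the radical to be a comparatively unreactive centre because it would be allylic and doubly stabilized by oxygen. It expected the addition to give up all of the allylic delocalization. The forecaster thought that the isopropoxy group and the ring substituents would hinder approach to C5. It reasoned that C2 would be a small terminal carbon, so that penalty should be moderate. The forecaster assumed that the two partners would be bound to each other through the hydroxyl, amide and nitrile groups. It expected part of that binding to be lost at the transition state, which should raise the barrier. The forecaster concluded with a figure for the barrier.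

For the geometry, the forecaster reasoned that the step should be less exothermic than a typical alkyl radical addition. It expected a transition state somewhat later than in those cases. It expected the forming C5-C2 distance to lie near the usual range for radical additions, slightly shortened by the stabilized radical.

We turn to the calculation, and here the scale is gas-phase electronic energy, from the two partners' complex. Both energies and geometries were produced by OrbMol v2 (a neural network potential).

Our step carries a barrier of 12.5 kcal/mol. The blind guess of 11.0 kcal/mol for the barrier turned out 1.5 kcal/mol too low. For the overall energy change we have a -3.4 kcal/mol reaction energy, between the path's two minima. The barrier counts from a single arrangement and conformer of the partners, and a lower one may exist.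

Now the geometry, bond by bond. On the alkene side we see C2-C3 at 1.33 Å at the reactant end of the path, C2-C3 at 1.38 Å in the transition state and C2-C3 at 1.49 Å in the path's last minimum. In the ring we find a C4-C5 separation of 1.37 Å at the start of the path, C4-C5 at 1.46 Å in the transition state and C4-C5 at 1.51 Å at the product end of the path. Its neighbour shows C6-C4 at 1.38 Å at the path's reactant end, C6-C4 at 1.33 Å at the saddle point and C6-C4 at 1.32 Å at the product end. There remains the new bond, with C5-C2 at 1.58 Å at the path's product end and C5-C2 at 2.18 Å at the saddle. The guess of 2.22 Å for C5-C2 lay 0.04 Å too long. The potential approximates ωB97M-V/def2-TZVPD.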